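`FC(F)(F)[C:4]#[N+:8][S-:2].N#CC/[N:5]=[CH:9]/c1ccccc1`

Two bonds to make, C4-C9 and S2-N5, and none to break outright; the partners and the product are in `FC(F)(F)[C:4]#[N+:8][S-:2].N#CC/[N:5]=[CH:9]/c1ccccc1>>N#CC[N:5]1[S:2][N:8]=[C:4](C(F)(F)F)[C@H:9]1c1ccccc1`. The step drawn here, read from left to right, is a 1,3-dipolar cycloaddition of a nitrile sulfide to an imine. This way round is one of two ways in which these two partners could add; calculation alone does not settle which way such partners take in an experiment.

Left-hand partner: the nitrile sulfide, a chain of three atoms with a trifluoromethyl group at its carbon end. C4 carries that group and is triple-bonded to N8; N8 has the formal positive charge and is bonded to S2, the terminal atom, which has the formal negative charge. Right-hand partner: the imine, with a double bond between N5 and C9. C9 is the imine carbon and carries a phenyl ring and one hydrogen. N5 is the imine nitrogen and carries a cyanomethyl group, a methylene with a cyano group on it. Product side: one molecule, a five-membered ring of S2, N5, C9, C4 and N8. Both formal charges are gone from the drawing. C4-N8 drops from a triple to a double bond, and it is the one double bond in the ring. C9-N5 drops to a single bond. C9 now has four different neighbours, C4, N5, the phenyl ring and hydrogen, and is drawn as a stereocentre with its configuration specified. N5 has three single bonds, to S2, C9 and the methylene carbon, and S2 has two single bonds, to N5 and N8.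

Electronic energies in the gas phase are used throughout; one set of geometries, optimised at B3LYP-D3(BJ)/def2-SVP, serves both levels; by reaction energy is meant the difference between the separate, relaxed molecules of the two sides. The reaction energy of this step is -31.3 kcal/mol at B3LYP-D3(BJ)/def2-SVP, -28.2 kcal/mol at B3LYP-D3(BJ)/def2-TZVP; that is a shift of +3.1 kcal/mol. Over 69 counted steps of this class, the median shift is +5.1 kcal/mol, with eight of ten between +3.6 kcal/mol and +6.6 kcal/mol; this step is not among those counted; it lies under that span. On a further step of the class, add 5.1 kcal/mol to the value at B3LYP-D3(BJ)/def2-SVP, and the result estimates its reaction energy at B3LYP-D3(BJ)/def2-TZVP, usually to within 1.5 kcal/mol, as far as that span reaches from the median; such a margin covers the move from one level to the other and says nothing of the error left at the second. For this step the rule yields -31.3 kcal/mol plus 5.1 kcal/mol, that is -26.2 kcal/mol; at B3LYP-D3(BJ)/def2-TZVP the calculation gives -28.2 kcal/mol, 2.0 kcal/mol away, outside the margin.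

How often such an estimate holds was counted on some computed cases of the class; for further cases it may hold less often.

B3LYP-D3(BJ)/def2-TZVP puts this step's reaction energy too high: on the same geometries ωB97M-V/def2-TZVP gives -41.4 kcal/mol.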